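In `COC[C:6]#[N+:5][CH-:7][C:4](C(C)(C)C)=[O:8]>>COC[c:6]1[n:5][cH:7][c:4](C(C)(C)C)[o:8]1` one bond has to be made, C6-O8, and no bond is drawn as breaking. The step drawn here, read from left to right, is a ring closure of a C-acyl nitrile ylide to an oxazole. The remaining changes are a matter of redrawing the chain that links the two ends. C4-O8 drops to a single bond and C7-C4 rises to a double bond, while C6-N5 is drawn triple on the left and as a ring bond on the right. The product is a five-membered ring. On the left, N5 bears a formal positive charge and C7 a formal negative charge. C6 carries the methoxymethyl group, C4 the tert-butyl group, and C7 a single hydrogen. O8 carries no other group.

What stands open? How close has O8 come to C6 at the saddle point, and how much of the new bond exists there? How far have the neighbouring bonds of the chain moved by then? Does either of the two joining atoms change its charge on the way? And how high is the barrier, and where does the step end?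

By bond order is meant the Wiberg bond order in the IAO basis, by charge the IAO charge, at B3LYP-D3(BJ)/def2-SVP. The saddle point on the path to the ring shows a C6-O8 distance of 2.46 Å at the transition state and a C6-O8 bond order of 0.18. Along the chain, the same structure holds a C7-C4 bond order of 1.22, a C6-N5 bond order of 2.16 and a C4-O8 bond order of 1.61. C6-O8 has made 11% of its change in bond order. For scale, the closed ring has a C6-O8 distance of 1.37 Å at the product end of the path. The transition state is early.

Now the two joining atoms. For the carbon end, the path runs from C6 with a charge of 0.03 e at the reactant end of the path to C6 with a charge of 0.12 e at the transition state. For the oxygen end, the path runs from O8 with a charge of -0.48 e at the reactant end of the path to O8 with a charge of -0.48 e at the transition state.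

That leaves the energies. Unless something else is named, barriers are counted from the minimum at the reactant end of the path and given in electronic energy, in the gas phase, at ωB97M-V/def2-TZVP//B3LYP-D3(BJ)/def2-SVP. How much does the height depend on the choice of method? In the calculation, the barrier in electronic energy above the minimum at the reactant end of the path in the gas phase, always with the saddle point and the minima on both sides as optimised at B3LYP-D3(BJ)/def2-SVP, comes to 2.6 kcal/mol at B3LYP-D3(BJ)/def2-SVP, 2.5 kcal/mol at B3LYP-D3(BJ)/def2-TZVP, 2.5 kcal/mol at PBE0-D3(BJ)/def2-SVP, 2.5 kcal/mol at ωB97X-D/def2-TZVP and 1.4 kcal/mol at ωB97M-V/def2-TZVP. The surrounding medium comes next. At B3LYP-D3(BJ)/def2-SVP, in electronic energy, the SMD (solvation model based on density) continuum model of acetonitrile in place of the gas phase raises the barrier, counted from the reactant at its lowest located minimum, by 1.3 kcal/mol. The second continuum case is this: at B3LYP-D3(BJ)/def2-SVP, in electronic energy, the SMD (solvation model based on density) continuum model of toluene in place of the gas phase moves the barrier, counted from the reactant at its lowest located minimum, by 0.9 kcal/mol: the two values count as about the same. The step ends with a reaction energy of -45.9 kcal/mol at ωB97M-V/def2-TZVP//B3LYP-D3(BJ)/def2-SVP in the gas phase, in electronic energy, between the minima at the two ends of the path.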